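What has to be made in `CC[C:5](C(=O)OC)=[N+:6]=[N-:8].Br[C:7]#[CH:3]>>CC[C@:5]1(C(=O)OC)[N:6]=[N:8][C:7](Br)=[CH:3]1`? Two bonds have to be made, C5-C3 and N8-C7, and as drawn none breaks. Before any number, it is worth asking what a drawing can settle alone. It settles a fair amount. C5-N6 drops to a single bond. C3-C7 is drawn as a triple bond on the left of the arrow and as a double bond on the right. The atoms C5, N6, N8, C7 and C3 close into one ring of five atoms, and the formal charges drawn on N6 and N8 are gone in the product, `CC[C@@]1(C(=O)OC)C=C(Br)N=N1`.

Which atoms carry what? One partner stays the same throughout, `CC[C:5](=[N+:6]=[N-:8])C(=O)OC`. Its C5 carries an ethyl group and the ester group, and it is joined to N6, which bears a formal positive charge; N8, at the end of the chain, bears a formal negative charge. The other partner has its triple bond between C3 and C7. C3 carries a hydrogen atom, and C7 carries the group that varies. C5 meets C3, and N8 meets C7.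

Where, then, does the variation sit? It sits directly on a reacting atom, on the carbon that takes up the new bond to N8. In the product that group stands on a ring atom, with N8 on one side of it and C3 on the other. Six groups occupy this place, and the atom joined to C7 sorts them into three pairs. In the bromo member, `C#CBr`, and the chloro member, `C#CCl`, that atom is a halogen. In the methylthio member, `C#CSC`, it is sulfur, and in the methoxy member, `C#COC`, it is oxygen; each of these two carries a methyl group beyond that atom. In the hydroxymethyl member, `C#CCO`, and the methyl member, `C#CC`, it is carbon. Ring size sorts nothing here, as the reacting atoms form a ring of five atoms at the transition state in all six.

So much for the drawings. What they leave open is the cost of the step. How high is each barrier, and does any other quantity change from member to member along with it? A sceptic wants those two things kept apart and wants the heights in hand before asking about anything else. The heights have to come from the calculation.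

Energies are given in electronic energy at ωB97M-V/def2-TZVP//B3LYP-D3(BJ)/def2-SVP in the gas phase and a barrier is counted from the separated molecules, unless something else is named. What span of heights is there to look at? The lowest barrier in electronic energy above the separated molecules at ωB97M-V/def2-TZVP//B3LYP-D3(BJ)/def2-SVP in the gas phase in the series is 14.1 kcal/mol, for the methylthio member. The highest barriers in electronic energy above the separated molecules at ωB97M-V/def2-TZVP//B3LYP-D3(BJ)/def2-SVP in the gas phase in the series are about the same: 18.1 kcal/mol for the methyl member and 18.1 kcal/mol for the methoxy member. The heights spread over a range of 4.0 kcal/mol between the lowest and the highest value of the barrier in electronic energy above the separated molecules at ωB97M-V/def2-TZVP//B3LYP-D3(BJ)/def2-SVP in the gas phase in the series. That leaves three members to place. The bromo member comes to a 16.3 kcal/mol barrier in electronic energy above the separated molecules at ωB97M-V/def2-TZVP//B3LYP-D3(BJ)/def2-SVP in the gas phase for the bromo member. For the other two, the barrier in electronic energy above the separated molecules at ωB97M-V/def2-TZVP//B3LYP-D3(BJ)/def2-SVP in the gas phase for the hydroxymethyl member, 15.5 kcal/mol, is lower than that for the chloro member, 17.0 kcal/mol.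

A barrier is one thing; the energy between the two ends of the step is another, and it has to be known as well. Now the reaction energies. In rising order of the reaction energy in electronic energy between the separate, relaxed molecules of the two sides at ωB97M-V/def2-TZVP//B3LYP-D3(BJ)/def2-SVP in the gas phase: the methoxy member, -58.1 kcal/mol; the chloro member, -53.9 kcal/mol, and the bromo member, -53.0 kcal/mol, about the same; the hydroxymethyl member, -50.7 kcal/mol; the methylthio member, -48.8 kcal/mol, and the methyl member, -48.6 kcal/mol, about the same. Does the reaction energy go along with the barrier here?

Among the six members, in eight of the eleven pairs that differ in both, the lower barrier in electronic energy above the separated molecules at ωB97M-V/def2-TZVP//B3LYP-D3(BJ)/def2-SVP in the gas phase goes with the higher reaction energy between the separate, relaxed molecules of the two sides, in the other three with the lower: the two do not go one way together; in one further pair the barrier differs though the reaction energy does not.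

The next quantity needs a measure of its own. Bond orders are Wiberg bond orders in the IAO basis, at B3LYP-D3(BJ)/def2-SVP. How far have the two new bonds come at the saddle point? The transition state is early in all six members. In the halogen pair, the two forming bonds have made 26% of their change in bond order on average at the transition state of the bromo member, and the two forming bonds have made 26% of their change in bond order on average at the transition state of the chloro member. With sulfur or oxygen on C7, the two forming bonds have made 28% of their change in bond order on average at the transition state of the methylthio member, and the two forming bonds have made 25% of their change in bond order on average at the transition state of the methoxy member. With carbon on C7, the two forming bonds have made 28% of their change in bond order on average at the transition state of the hydroxymethyl member, and the two forming bonds have made 28% of their change in bond order on average at the transition state of the methyl member.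

An average can hide an uneven pair, and so the sceptic asks a further question: how evenly do the two bonds change? The halogen pair comes with a synchronicity of 0.88 at the transition state of the bromo member and a synchronicity of 0.90 at the transition state of the chloro member. The sulfur and oxygen groups come with a synchronicity of 0.82 at the transition state of the methylthio member and a synchronicity of 0.86 at the transition state of the methoxy member. The two members with carbon on C7 have a synchronicity of 0.86 at the transition state of the hydroxymethyl member and a synchronicity of 0.90 at the transition state of the methyl member.

One thing is still missing, and it is the plainest of all: how long are the forming bonds in the optimised structures? The halogen pair has lengths of 2.23 Å for C5-C3 and 2.31 Å for N8-C7 at the transition state of the bromo member and lengths of 2.25 Å for C5-C3 and 2.29 Å for N8-C7 at the transition state of the chloro member. For sulfur and oxygen, the calculation finds lengths of 2.17 Å for C5-C3 and 2.35 Å for N8-C7 at the transition state of the methylthio member and lengths of 2.23 Å for C5-C3 and 2.37 Å for N8-C7 at the transition state of the methoxy member. The carbon pair has lengths of 2.18 Å for C5-C3 and 2.32 Å for N8-C7 at the transition state of the hydroxymethyl member and lengths of 2.20 Å for C5-C3 and 2.28 Å for N8-C7 at the transition state of the methyl member. Does the C5-C3 distance at the transition state go along with the barrier?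

Among the six members, in five of the six pairs that differ in both, the lower barrier in electronic energy above the separated molecules at ωB97M-V/def2-TZVP//B3LYP-D3(BJ)/def2-SVP in the gas phase goes with the shorter C5-C3 distance at the transition state, in the other one with the longer; in six further pairs the barrier differs though that distance does not.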